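Start with the groups you can read off the drawing, on selenium and on the carbon chain beside it: `C[Se@@:8](=[O:2])[CH2:7][CH2:1]C(F)(F)C(F)(F)F>>C[Se:8][OH:2].FC(F)(F)C(F)(F)[CH:1]=[CH2:7]`. The step drawn here, read from left to right, is a selenoxide syn elimination.

What stands on the left? One molecule. Its Se8 carries a methyl group, O2 by a double bond, and the methylene carbon C7. C7 is joined to C1, and C1 carries H1, a second hydrogen and a pentafluoroethyl group, with two fluorines on the carbon bound to C1 and three on the carbon at its end.

What stands on the right? Two molecules. One is a small selenium compound in which Se8 carries a methyl group and O2, and O2 carries the former H1. The other is an alkene, with C1 and C7 as its double-bonded carbons and the pentafluoroethyl group on C1.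

Which bonds change? H1-O2 is the one new bond, and H1-C1 and C7-Se8 are gone: H1 passes from C1 to O2. C1-C7 rises to a double bond, and Se8-O2 drops to a single bond. Which atoms make up the ring at the transition state? You can name them: H1, O2, Se8, C7 and C1, a ring of five atoms.

By reaction energy is meant the difference between the separate, relaxed molecules of the two sides; all energies are electronic energies in the gas phase; both levels are run on one set of geometries, from B3LYP-D3(BJ)/def2-SVP. From M06-2X/def2-TZVP to ωB97M-V/def2-TZVP this step's reaction energy goes from 3.5 kcal/mol to 4.4 kcal/mol, a shift of +0.9 kcal/mol. Over 99 counted steps of this class, the shift has a median of +1.0 kcal/mol, eight of ten from +0.6 kcal/mol to +1.4 kcal/mol; among those counted, this step lies inside that span. Given a further step of the class, add 1.0 kcal/mol to its reaction energy at M06-2X/def2-TZVP to estimate the one at ωB97M-V/def2-TZVP, allowing 0.4 kcal/mol (how far the span above reaches from its median); such a margin covers the move from one level to the other and says nothing of the error left at the second. On this step: 3.5 kcal/mol plus 1.0 kcal/mol gives 4.5 kcal/mol, where ωB97M-V/def2-TZVP gives 4.4 kcal/mol, 0.1 kcal/mol away, inside the margin.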